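`Br[C:8]#[N+:6][O-:7].CC(=O)/[CH:9]=[CH:1]/Cl`

Bromine sits on C8 of the nitrile oxide, and C8 is joined by a triple bond to N6, which carries a formal positive charge; its neighbour O7 carries a formal negative charge. The alkene partner bears an acetyl group on C9 and a chlorine atom on C1, and each of these two carbons also carries one hydrogen. As drawn, the acetyl group and the chlorine stand trans across C9-C1. The reaction as drawn is `Br[C:8]#[N+:6][O-:7].CC(=O)/[CH:9]=[CH:1]/Cl>>CC(=O)[C@H:9]1[C:8](Br)=[N:6][O:7][C@@H:1]1Cl`. The nitrile oxide offers a chain of three atoms with C8 and O7 at its ends, and the alkene offers the two atoms C9 and C1. Which end goes to which carbon can be read from the product. C8 is bonded to C9, the carbon with the acetyl group, and O7 is bonded to C1, the carbon with the chlorine. Two bonds form, C8-C9 and O7-C1, and the drawn structures show no bond breaking. The three-atom chain and the two alkene carbons close a five-membered ring, an isoxazoline, that runs C9, C8, N6, O7, C1 and back to C9. Bromine stays on C8, which now has a double bond to N6, and O7 has single bonds to N6 and C1. Neither N6 nor O7 carries a formal charge in the product. C9 and C1 are stereocentres in the product, C9 with its acetyl group and C1 with its chlorine, each with one hydrogen. At the saddle point the reacting atoms form a ring of five atoms, and the transition state is s-cis.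

No structure was relaxed in a solvent: each number there rests on single points at the gas-phase geometries and is set against the gas phase; energies are electronic, at B3LYP-D3(BJ)/def2-SVP, the barrier counted from the complex of the two partners; 0.5 kcal/mol or less counts as about the same. For this step the calculation gives a barrier of 12.5 kcal/mol in the gas phase. For acetonitrile, the conductor-like model lowers the barrier by 1.3 kcal/mol; SMD lowers it by 1.7 kcal/mol. For toluene, the conductor-like model lowers the barrier by 0.7 kcal/mol; SMD lowers it by 0.7 kcal/mol. Acetonitrile leaves the barrier 0.6 kcal/mol below where toluene leaves it, both in the conductor-like model. Charges are IAO charges. The labelled atoms are C8, N6 and O7 of the nitrile oxide and C9 and C1 of the alkene, and at them C8-C9 and O7-C1 form, C8-N6 drops to a double bond and C9-C1 drops to a single bond. The labelled atoms bear 0.23 e less charge, whatever its sign, at the transition state than at the reactant end of the path. In every 100 steps computed alike whose labelled atoms bear over 0.10 e less charge, signs aside, at the transition state, acetonitrile in the conductor-like model lowers the barrier in 31, raises it in 33 and leaves it about the same in 36: this step belongs to the 31 with the lower barrier; in SMD acetonitrile lowers this step's barrier.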